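Look at the step as drawn, `C/[C:4]([CH3:9])=[CH:6]/[CH:3]=[N:2]/c1ccc(C(=O)C(F)(F)F)cc1>>C[C:4](=[CH2:9])/[CH:6]=[CH:3]\[NH:2]c1ccc(C(=O)C(F)(F)F)cc1`: the H9-N2 bond has to form and the H9-C9 bond has to break. What else changes? Read the two sides. On the left, C9 is a methyl carbon bonded to C4, C4 is double-bonded to C6, and C3 is double-bonded to N2. On the right, C9-C4 rises to a double bond, C6-C3 rises to a double bond, C4-C6 drops to a single bond and C3-N2 drops to a single bond. The step drawn here, read from left to right, is a [1,5] sigmatropic shift of hydrogen from a methyl group, cis to the imine carbon and facing the lone pair of nitrogen, to the nitrogen of a 1-azadiene, giving a dienamine.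

What do you want to know next? How high is the barrier, and how far does that number differ from level to level? The saddle point and the minima on both sides were optimised at B3LYP-D3(BJ)/def2-SVP, and every other level you meet here is a single point on those structures. One convention for the energies: the level is B3LYP-D3(BJ)/def2-SVP in the gas phase, the energies are given in electronic energy and a barrier is counted from the reactant at its lowest located minimum, unless something else is named.

So how high is the saddle point? The calculation gives a barrier of 24.5 kcal/mol in electronic energy above the reactant at its lowest located minimum at B3LYP-D3(BJ)/def2-SVP in the gas phase. The next level keeps the functional of the geometry's own level, pairs it with another basis set, and yields a barrier of 26.1 kcal/mol in electronic energy above the reactant at its lowest located minimum at B3LYP-D3(BJ)/def2-TZVP//B3LYP-D3(BJ)/def2-SVP in the gas phase. A different functional on that basis set brings a barrier of 23.8 kcal/mol in electronic energy above the reactant at its lowest located minimum at PBE0-D3(BJ)/def2-TZVP//B3LYP-D3(BJ)/def2-SVP in the gas phase. What about a third functional, with a basis set of its own? There you get a barrier of 27.8 kcal/mol in electronic energy above the reactant at its lowest located minimum at M06-2X/6-311+G(d,p)//B3LYP-D3(BJ)/def2-SVP in the gas phase. Two levels remain, and they share a functional. The one on the basis set of the geometry's own level delivers a barrier of 26.1 kcal/mol in electronic energy above the reactant at its lowest located minimum at ωB97X-D/def2-SVP//B3LYP-D3(BJ)/def2-SVP in the gas phase. The other stands at a barrier of 27.8 kcal/mol in electronic energy above the reactant at its lowest located minimum at ωB97X-D/def2-TZVP//B3LYP-D3(BJ)/def2-SVP in the gas phase.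

Where does the product lie against the reactant? Take the levels in that order again. You begin with a 0.1 kcal/mol reaction energy in electronic energy between the reactant and the product, each at its lowest located minimum at B3LYP-D3(BJ)/def2-SVP in the gas phase. Next comes a 0.4 kcal/mol reaction energy in electronic energy between the reactant and the product, each at its lowest located minimum at B3LYP-D3(BJ)/def2-TZVP//B3LYP-D3(BJ)/def2-SVP in the gas phase. Then you have a -0.2 kcal/mol reaction energy in electronic energy between the reactant and the product, each at its lowest located minimum at PBE0-D3(BJ)/def2-TZVP//B3LYP-D3(BJ)/def2-SVP in the gas phase. The third functional brings a 0.4 kcal/mol reaction energy in electronic energy between the reactant and the product, each at its lowest located minimum at M06-2X/6-311+G(d,p)//B3LYP-D3(BJ)/def2-SVP in the gas phase. The last pair opens with a 0.2 kcal/mol reaction energy in electronic energy between the reactant and the product, each at its lowest located minimum at ωB97X-D/def2-SVP//B3LYP-D3(BJ)/def2-SVP in the gas phase. It closes with a 0.6 kcal/mol reaction energy in electronic energy between the reactant and the product, each at its lowest located minimum at ωB97X-D/def2-TZVP//B3LYP-D3(BJ)/def2-SVP in the gas phase.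

Now return to the barriers and measure each level from the geometry's own. Set against B3LYP-D3(BJ)/def2-SVP, B3LYP-D3(BJ)/def2-TZVP//B3LYP-D3(BJ)/def2-SVP raises the barrier, counted from the reactant at its lowest located minimum, by 1.6 kcal/mol; both barriers are in electronic energy in the gas phase. Next, set against B3LYP-D3(BJ)/def2-SVP, PBE0-D3(BJ)/def2-TZVP//B3LYP-D3(BJ)/def2-SVP moves the barrier, counted from the reactant at its lowest located minimum, by 0.7 kcal/mol: the two values count as about the same; both barriers are in electronic energy in the gas phase. Then, set against B3LYP-D3(BJ)/def2-SVP, M06-2X/6-311+G(d,p)//B3LYP-D3(BJ)/def2-SVP raises the barrier, counted from the reactant at its lowest located minimum, by 3.3 kcal/mol; both barriers are in electronic energy in the gas phase. In turn, set against B3LYP-D3(BJ)/def2-SVP, ωB97X-D/def2-SVP//B3LYP-D3(BJ)/def2-SVP raises the barrier, counted from the reactant at its lowest located minimum, by 1.6 kcal/mol; both barriers are in electronic energy in the gas phase. Finally, set against B3LYP-D3(BJ)/def2-SVP, ωB97X-D/def2-TZVP//B3LYP-D3(BJ)/def2-SVP raises the barrier, counted from the reactant at its lowest located minimum, by 3.3 kcal/mol; both barriers are in electronic energy in the gas phase.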